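How high is the barrier for the step `COC[C:4](C1OCCO1)=[O+:3][BH3-:7]>>COC[C@H:4](C1OCCO1)[O:3][BH2:7]`, and what does its transition state look like?

On first sight of these structures the forecaster pictured a boron tied to O3 handing one of its hydrogens to C4. The step drawn here, read from left to right, is a hydride shift from boron to carbon in the Lewis adduct of a borane and a carbonyl compound.

Before we weigh that thought, let us read the drawing with care, atom by atom. On the left, B7 carries H7 and two other hydrogens and is bound to O3. O3 carries a formal positive charge, B7 carries a formal negative one, and C4-O3 is drawn as a double bond. C4 bears a methoxymethyl group and a dioxolane ring. That ring has five members, two of them oxygens. On the right, the former H7 is bonded to C4, B7 keeps its two other hydrogens and its bond to O3, and neither formal charge remains. So H7-C4 forms, B7-H7 breaks and C4-O3 drops to a single bond.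

Now go back to the forecaster, who had only this drawing to work from. It reasoned that the tether to O3 would constrain the geometry of the transfer and would cost little entropy. It thought C4 would already be an activated carbon. The forecaster reasoned that the methoxymethyl group and the dioxolane ring would both pull electron density from C4. That pull should make C4 a better acceptor of hydride and should bring the barrier below that of a plain dialkyl ketone. The forecaster assumed that neither group would conjugate with the carbonyl, so that neither would stabilize the reactant. It expected the transfer to be strongly exothermic. A strongly exothermic transfer should have an early transition state, the forecaster concluded. At that point B7-H7 should be stretched only modestly from its normal length. The new H7-C4 bond should still be long there.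

With those expectations written down, we can turn to the calculation and take the items one at a time. Begin with the saddle point that links the two structures. The optimised transition state has a single imaginary frequency of 234i cm-1, and the path has a single stage. Look next at what moves along that frequency. H7-C4 makes up 99% of the stretching of the two forming and breaking bonds in the imaginary mode, and B7-H7 makes up 1% of the stretching of the two forming and breaking bonds in the imaginary mode.

You asked about the barrier, and a convention must be fixed before any energy is quoted: unless something else is named, an energy here is an electronic energy at B3LYP-D3(BJ)/def2-TZVP on geometries from B3LYP-D3(BJ)/def2-SVP in the gas phase and a barrier is counted from the reactant at its lowest located minimum. For the climb from the adduct to the saddle point, the calculation gives a barrier that comes to 14.3 kcal/mol in electronic energy above the reactant at its lowest located minimum at B3LYP-D3(BJ)/def2-TZVP//B3LYP-D3(BJ)/def2-SVP in the gas phase. The blind forecast of 7.0 kcal/mol for the barrier in electronic energy above the reactant at its lowest located minimum at B3LYP-D3(BJ)/def2-TZVP//B3LYP-D3(BJ)/def2-SVP in the gas phase was 7.3 kcal/mol too low. Beyond the saddle point the path reaches the alkoxyborane drawn on the right, with a reaction energy that comes to -39.3 kcal/mol in electronic energy between the reactant and the product, each at its lowest located minimum at B3LYP-D3(BJ)/def2-TZVP//B3LYP-D3(BJ)/def2-SVP in the gas phase.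

Now think of H7 as the traveller, and ask where it stands between its two partners. For the breaking bond, the path holds a B7-H7 distance of 1.22 Å at the reactant end of the path, and then a B7-H7 distance of 1.24 Å at the transition state. The forecast of 1.33 Å for B7-H7 was 0.09 Å too long, which counts as a hit. The forming bond comes next, and here the product end gives an H7-C4 distance of 1.10 Å at the product end of the path, to be set beside an H7-C4 distance of 2.17 Å at the transition state. The forecast of 1.50 Å for H7-C4 was 0.67 Å too short.

That leaves the second half of your question, the look of the transition state, and here a definition is needed: by bond order is meant the Wiberg bond order in the IAO basis, by charge the IAO charge, at B3LYP-D3(BJ)/def2-SVP. The optimised saddle point has H7-C4 with a bond order of 0.04 at the transition state, along with B7-H7 with a bond order of 0.91. The two bonds around O3 belong in the account as well, and there the structure shows C4-O3 with a bond order of 1.53, along with B7-O3 with a bond order of 0.53. Now ask how far each of the two drawn bonds has travelled between its two ends. H7-C4 has made 3% of its change in bond order, and B7-H7 has made 7% of its change in bond order. The two forming and breaking bonds have made 5% of their change in bond order on average. The blind forecast that the transition state would be early holds: this is an early transition state.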